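`CCC[C@@H:9]1[CH2:8][CH:4]=[N:2]1`

The bond C8-C9 breaks, C8-C4 rises to a double bond, N2-C9 rises to a double bond, and C4-N2 drops to a single bond, all in the same step of `CCC[C@@H:9]1[CH2:8][CH:4]=[N:2]1>>CCC/[CH:9]=[N:2]/[CH:4]=[CH2:8]`. The reactant, `CCC[C@@H:9]1[CH2:8][CH:4]=[N:2]1`, is a cyclic imine. Its four-membered ring runs through N2, C4, C8 and C9 and back to N2, as the labelled form `CCC[C@@H:9]1[CH2:8][CH:4]=[N:2]1` shows, and its one double bond joins N2 to C4. C4 is the imine carbon and carries one hydrogen. C8 is a methylene group that links C4 to C9. C9 is the saturated carbon on nitrogen: it carries one hydrogen and an unbranched propyl group, and its four different neighbours make it the one stereocentre of the molecule. N2 carries no hydrogen and stands between C4 and C9. The propyl group is the one substituent on the ring; C4 and C8 carry hydrogens alone.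

The product, `[CH2:8]=[CH:4]/[N:2]=[CH:9]/CCC`, is an open-chain isomer of the reactant, an imine whose nitrogen bears a vinyl group. Its heavy-atom chain runs from C9 through N2 and C4 to C8, with double, single and double bonds in turn. Every atom keeps its hydrogens, and the propyl group stays on C9. That carbon is now the imine carbon, with one hydrogen, and it is a stereocentre no longer. N2 keeps both of its neighbours, C4 and C9. C4, with its one hydrogen, is the inner carbon of the vinyl group, and C8, with its two hydrogens, is the methylene end of the chain. The double bond between C9 and N2 is drawn in the (E) form.

As drawn, this reaction is a four-electron ring opening of a 1-azetine; a card of that class is counted over 46 such reactions that we have computed ourselves, each with a path that joins its two ends; all of them are computed here along the path that forms the new carbon-nitrogen double bond in the (E) form, and start from a 1-azetine with a group at position 4, the saturated carbon on nitrogen. Energies are electronic energies at ωB97M-V/def2-TZVP//B3LYP-D3(BJ)/def2-SVP in the gas phase; a barrier counts from the minimum at the reactant end of the path. Eight of ten barriers of the card lie between 26.7 kcal/mol and 34.4 kcal/mol; the median is 30.6 kcal/mol. Tried on its own members, each left out in turn, the median of the others misses the calculated barrier by 2.3 kcal/mol on the mean; 59% of these estimates lie within two kcal/mol. The card's estimate for this reaction, made without it, comes to 30.6 kcal/mol. The calculation gives a barrier of 33.9 kcal/mol. Against the card's middle eight tenths this barrier lies inside the span. The estimate missed by 3.3 kcal/mol, too low; that is larger than the card's mean error of 2.3 kcal/mol. At the saddle point, C8-C9 measures 2.06 Å to 2.11 Å in eight of ten of the card's reactions, 2.09 Å by the card's estimate and 2.11 Å in the calculation. By how far its bonds have changed, this is a central transition state.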